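What can be read off before anything is computed? The drawing is `C[C@:2]1(C2CCC2)[CH:7]=[CH:1][CH2:3][S:4]1(=O)=O>>C/[C:2](C1CCC1)=[CH:7]\[CH:1]=[CH2:3].O=[S:4]=O`. C2 carries a methyl group and a cyclobutyl group, and it is bonded to S4 and C7. C3 is a methylene bonded to S4 and C1. C7 and C1 share the ring's double bond, and S4 carries two oxygens. The ring of the reactant has five members. C2-S4 and C3-S4 break, C2-C7 and C1-C3 each rise to a double bond, and C7-C1 drops to a single bond. As drawn, from left to right, this step is a cheletropic loss of sulfur dioxide from a 3-sulfolene to a diene.

What should the substituents do? The forecaster reasoned that the two alkyl groups would weaken C2-S4 and stabilise the partial charge or radical character growing at C2. It expected a barrier somewhat below that of the unsubstituted parent. For the overall energy, the forecaster judged that the bonds lost at sulfur would be close to balanced by the new pi bond and the stable sulfur dioxide. It expected the alkyl groups on the diene to make the electronic reaction energy negative.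

How high is the barrier, and in what kind of energy? Unless something else is named, an energy here is an electronic energy at ωB97M-V/def2-TZVP on geometries from B3LYP-D3(BJ)/def2-SVP in the gas phase, and a barrier is counted from the reactant at its lowest located minimum. The calculation finds a barrier of 35.3 kcal/mol in electronic energy above the reactant at its lowest located minimum at ωB97M-V/def2-TZVP//B3LYP-D3(BJ)/def2-SVP in the gas phase. The blind forecast of 32.0 kcal/mol for the barrier in electronic energy above the reactant at its lowest located minimum at ωB97M-V/def2-TZVP//B3LYP-D3(BJ)/def2-SVP in the gas phase came out 3.3 kcal/mol too low.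

But is a bare electronic energy the barrier one should quote? Zero-point energy is the vibrational energy that a molecule keeps even in its lowest state. With it included, the step has a barrier of 33.2 kcal/mol in electronic energy with zero-point energy above the reactant at its lowest located minimum at ωB97M-V/def2-TZVP//B3LYP-D3(BJ)/def2-SVP in the gas phase. Enthalpy is the next kind to ask about, and it comes to a barrier of 33.7 kcal/mol in enthalpy above the reactant at its lowest located minimum at ωB97M-V/def2-TZVP//B3LYP-D3(BJ)/def2-SVP in the gas phase. Free energy then stands at a barrier of 32.2 kcal/mol in free energy (harmonic, 1 atm) above the reactant at its lowest located minimum at ωB97M-V/def2-TZVP//B3LYP-D3(BJ)/def2-SVP in the gas phase. The low modes can be handled another way, which gives a barrier of 32.5 kcal/mol in free energy (low modes after Grimme, 1 atm) above the reactant at its lowest located minimum at ωB97M-V/def2-TZVP//B3LYP-D3(BJ)/def2-SVP in the gas phase. Changing the standard state gives a barrier of 32.2 kcal/mol in free energy (harmonic, 1 M) above the reactant at its lowest located minimum at ωB97M-V/def2-TZVP//B3LYP-D3(BJ)/def2-SVP in the gas phase. Both choices applied at once leave a barrier of 32.5 kcal/mol in free energy (low modes after Grimme, 1 M) above the reactant at its lowest located minimum at ωB97M-V/def2-TZVP//B3LYP-D3(BJ)/def2-SVP in the gas phase.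

How much of the number rests on the method? Keeping the structures of the saddle point and of the minima on both sides as B3LYP-D3(BJ)/def2-SVP gave them, the barrier in electronic energy above the reactant at its lowest located minimum in the gas phase is 20.5 kcal/mol at B3LYP-D3(BJ)/def2-SVP, 33.0 kcal/mol at M06-2X/def2-TZVP, 28.4 kcal/mol at PBE0-D3(BJ)/def2-SVP, 34.8 kcal/mol at ωB97X-D/def2-TZVP and 35.3 kcal/mol at ωB97M-V/def2-TZVP. Taking the methods one at a time, set against B3LYP-D3(BJ)/def2-SVP, PBE0-D3(BJ)/def2-SVP//B3LYP-D3(BJ)/def2-SVP raises the barrier, counted from the reactant at its lowest located minimum, by 7.9 kcal/mol, both in electronic energy in the gas phase. Next, set against B3LYP-D3(BJ)/def2-SVP, M06-2X/def2-TZVP//B3LYP-D3(BJ)/def2-SVP raises the barrier, counted from the reactant at its lowest located minimum, by 12.5 kcal/mol, both in electronic energy in the gas phase. Then, set against B3LYP-D3(BJ)/def2-SVP, ωB97X-D/def2-TZVP//B3LYP-D3(BJ)/def2-SVP raises the barrier, counted from the reactant at its lowest located minimum, by 14.3 kcal/mol, both in electronic energy in the gas phase.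

And what of a surrounding medium? Going from the gas phase to the SMD (solvation model based on density) continuum model of toluene at B3LYP-D3(BJ)/def2-SVP, in electronic energy, moves the barrier, counted from the reactant at its lowest located minimum, by 0.4 kcal/mol, which counts as about the same. Going from the gas phase to a conductor-like polarizable continuum model of toluene at B3LYP-D3(BJ)/def2-SVP, in electronic energy, moves the barrier, counted from the reactant at its lowest located minimum, by 0.6 kcal/mol, which counts as about the same. Going from the gas phase to the SMD (solvation model based on density) continuum model of acetonitrile at B3LYP-D3(BJ)/def2-SVP, in electronic energy, moves the barrier, counted from the reactant at its lowest located minimum, by 0.9 kcal/mol, which counts as about the same.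

Where does the step lead? The path ends with a reaction energy of 11.1 kcal/mol in electronic energy between the minima at the two ends of the path at ωB97M-V/def2-TZVP//B3LYP-D3(BJ)/def2-SVP in the gas phase. The same path also shows a reaction energy of -0.8 kcal/mol in electronic energy between the minima at the two ends of the path at B3LYP-D3(BJ)/def2-SVP in the gas phase. Full separation gives a reaction energy of 18.0 kcal/mol in electronic energy between the separate, relaxed molecules of the two sides at ωB97M-V/def2-TZVP//B3LYP-D3(BJ)/def2-SVP in the gas phase. The blind forecast of -4.0 kcal/mol for the reaction energy in electronic energy between the separate, relaxed molecules of the two sides at ωB97M-V/def2-TZVP//B3LYP-D3(BJ)/def2-SVP in the gas phase came out 22.0 kcal/mol too low.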